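`C[CH:5]=O.C[CH2:8][C:2]#[CH:4]`

Let us draw the ring in which the bonds change: at the saddle point the reacting atoms C5, H5, H8, C8, C2 and C4 close a ring of six. On the left of the board stand the aldehyde `C[CH:5]=O` and the terminal alkyne `C[CH2:8][C:2]#[CH:4]`; on the right the allenyl ketone `C[C:5](=O)[CH:4]=[C:2]=[CH:8]C` and dihydrogen `[H][H]`.

We walk round the ring. C5 is the carbonyl carbon and carries H5; the C5-H5 bond breaks. C8 is the carbon next to the triple bond and carries H8; the C8-H8 bond breaks. The two hydrogens leave as a pair, and H8-H5 forms. The terminal alkyne carbon C4 takes the place of H5 at the carbonyl carbon, and C4-C5 forms. Inside the alkyne, C2-C4 goes from a triple bond to a double bond as drawn, while C8-C2 rises to a double bond, and that leaves the allene C4, C2, C8 in the product. Two bonds form and two bonds break, all in the same step.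

The saddle point and the minima on both sides come from one optimisation, at B3LYP-D3(BJ)/def2-SVP in the gas phase; the other levels are single points on those structures. What do we want to know? How high is the barrier for this step at the level of the geometries? What does each of the other two levels give for it? And what do they say of the reaction energy?

Before any energy goes on the board, the convention: barriers are counted from the separated molecules; unless something else is named they are given in electronic energy, in the gas phase, at B3LYP-D3(BJ)/def2-SVP.

For the climb to this six-atom ring, keeping the structures of the saddle point and of the minima on both sides as B3LYP-D3(BJ)/def2-SVP gave them, the barrier in electronic energy above the separated molecules in the gas phase is 56.2 kcal/mol at B3LYP-D3(BJ)/def2-SVP, 66.7 kcal/mol at M06-2X/def2-TZVP and 66.6 kcal/mol at ωB97M-V/def2-TZVP.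

Now the two sides of the arrow. At the level of the geometries the calculation finds a -3.3 kcal/mol reaction energy in electronic energy between the separate, relaxed molecules of the two sides at B3LYP-D3(BJ)/def2-SVP in the gas phase. The next column holds a 0.7 kcal/mol reaction energy in electronic energy between the separate, relaxed molecules of the two sides at M06-2X/def2-TZVP//B3LYP-D3(BJ)/def2-SVP in the gas phase. Beside it we write a 0.9 kcal/mol reaction energy in electronic energy between the separate, relaxed molecules of the two sides at ωB97M-V/def2-TZVP//B3LYP-D3(BJ)/def2-SVP in the gas phase.

Then the shifts of the barrier against the geometry's own level, in the same order. Going from B3LYP-D3(BJ)/def2-SVP to M06-2X/def2-TZVP//B3LYP-D3(BJ)/def2-SVP, in electronic energy in the gas phase, raises the barrier, counted from the separated molecules, by 10.6 kcal/mol. Going from B3LYP-D3(BJ)/def2-SVP to ωB97M-V/def2-TZVP//B3LYP-D3(BJ)/def2-SVP, in electronic energy in the gas phase, raises the barrier, counted from the separated molecules, by 10.5 kcal/mol.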